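Of the four ways to join a carbonyl group across a chlorinated diene, which comes to the lowest barrier?

Begin with the two molecules. The diene is `Cl[C:9]1=[CH:5][CH:6]=[CH:1]C1`. Chlorine sits on C9, double bonds join C9 to C5 and C6 to C1, and an unlabelled methylene carbon closes the five-membered ring. The aldehyde is `c1coc([CH:3]=[O:4])n1`, with C3 and O4 as the carbonyl atoms and a five-membered oxazole ring on C3.

What can react? The diene offers its two ends, C9 and C1, and the carbonyl offers C3 and O4, so there are two ways to pair them. The pairing called meta runs `Cl[C:9]1=[CH:5][CH:6]=[CH:1]C1.c1coc([CH:3]=[O:4])n1>>Cl[C@@:9]12C[C@@H:1]([CH:6]=[CH:5]1)[C@@H:3](c1ncco1)[O:4]2`: C1-C3 and C9-O4 form. The pairing called ortho runs `Cl[C:9]1=[CH:5][CH:6]=[CH:1]C1.c1coc([CH:3]=[O:4])n1>>Cl[C@@:9]12C[C@@H:1]([CH:6]=[CH:5]1)[O:4][C@H:3]2c1ncco1`: C9-C3 and C1-O4 form. With either pairing, C3-O4 drops to a single bond, C9-C5 and C1-C6 drop to single bonds, and C5-C6 rises to a double bond. Each pairing then goes by two names, endo and exo, and at every transition state the reacting atoms form a ring of six atoms. That leaves four paths: endo meta, endo ortho, exo ortho and exo meta.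

What do you need to know about them? How far has each new bond come at the transition state, and how high is each barrier? Keep one convention in mind for the bonds: bond orders are Wiberg bond orders in the IAO basis and charges are IAO charges, at B3LYP-D3(BJ)/def2-SVP.

Take endo meta. How far have its new bonds come? C1-C3 stands at 55% of its change in bond order at the transition state of the endo meta path, and C9-O4 stands at 38% of its change in bond order. And the height? For the energies, unless the sentence names something else, read every energy as electronic energy at ωB97M-V/def2-TZVP on geometries from B3LYP-D3(BJ)/def2-SVP in the gas phase and every barrier as measured from the separated molecules. This path has a barrier on the endo meta path of 16.3 kcal/mol in electronic energy above the separated molecules at ωB97M-V/def2-TZVP//B3LYP-D3(BJ)/def2-SVP in the gas phase.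

Turn to endo ortho, where the pairing is reversed. C9-C3 stands at 49% of its change in bond order at the transition state of the endo ortho path, and C1-O4 stands at 47% of its change in bond order. Here you meet a barrier on the endo ortho path of 17.4 kcal/mol in electronic energy above the separated molecules at ωB97M-V/def2-TZVP//B3LYP-D3(BJ)/def2-SVP in the gas phase.

Exo ortho has the bonds C9-C3 and C1-O4 again. C9-C3 stands at 48% of its change in bond order at the transition state of the exo ortho path, and C1-O4 stands at 47% of its change in bond order. You come to a barrier on the exo ortho path of 18.5 kcal/mol in electronic energy above the separated molecules at ωB97M-V/def2-TZVP//B3LYP-D3(BJ)/def2-SVP in the gas phase.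

Exo meta goes back to C1-C3 and C9-O4. C1-C3 stands at 53% of its change in bond order at the transition state of the exo meta path, and C9-O4 stands at 38% of its change in bond order. This one shows a barrier on the exo meta path of 17.9 kcal/mol in electronic energy above the separated molecules at ωB97M-V/def2-TZVP//B3LYP-D3(BJ)/def2-SVP in the gas phase.

Now lay the four side by side. The lowest barrier in electronic energy above the separated molecules at ωB97M-V/def2-TZVP//B3LYP-D3(BJ)/def2-SVP in the gas phase in the series is 16.3 kcal/mol, on the endo meta path. And within the endo pair? The endo meta path is favoured over the endo ortho path, of the paths computed, and going from the endo ortho path to the endo meta path lowers the barrier in electronic energy above the separated molecules at ωB97M-V/def2-TZVP//B3LYP-D3(BJ)/def2-SVP in the gas phase by 1.1 kcal/mol, from 17.4 kcal/mol to 16.3 kcal/mol. What about the two exo paths measured against it? Going from the exo meta path to the endo meta path lowers the barrier in electronic energy above the separated molecules at ωB97M-V/def2-TZVP//B3LYP-D3(BJ)/def2-SVP in the gas phase by 1.6 kcal/mol, from 17.9 kcal/mol to 16.3 kcal/mol. Going from the exo ortho path to the endo meta path lowers the barrier in electronic energy above the separated molecules at ωB97M-V/def2-TZVP//B3LYP-D3(BJ)/def2-SVP in the gas phase by 2.2 kcal/mol, from 18.5 kcal/mol to 16.3 kcal/mol. The four paths span a range of 2.2 kcal/mol between the lowest and the highest value of the barrier in electronic energy above the separated molecules at ωB97M-V/def2-TZVP//B3LYP-D3(BJ)/def2-SVP in the gas phase in the series. What of the other three among themselves? The barrier in electronic energy above the separated molecules at ωB97M-V/def2-TZVP//B3LYP-D3(BJ)/def2-SVP in the gas phase on the endo ortho path, 17.4 kcal/mol, and that on the exo meta path, 17.9 kcal/mol, are about the same. Then, the barrier in electronic energy above the separated molecules at ωB97M-V/def2-TZVP//B3LYP-D3(BJ)/def2-SVP in the gas phase on the exo meta path, 17.9 kcal/mol, and that on the exo ortho path, 18.5 kcal/mol, are about the same.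

Where do the transition states differ? Begin with the balance of the new bonds. C9-C3 and C1-O4 are about equally far along at the transition state of the endo ortho path, and C9-C3 and C1-O4 are about equally far along at the transition state of the exo ortho path. And exo meta? At the transition state of the exo meta path, C1-C3 is further along than C9-O4. Where on the path do these saddle points stand? The transition state is central in all four paths.

Now the charges. What happens on the oxygen? In rising order of the charge on O4 at the transition state: the endo meta path, -0.46 e, and the exo meta path, -0.46 e, about the same; the endo ortho path, -0.43 e, and the exo ortho path, -0.43 e, about the same. Then take the diene ends in turn. Set C1 with a charge of -0.13 e at the transition state of the endo meta path beside C1 with a charge of 0.03 e at the transition state of the endo ortho path. Set C9 with a charge of 0.12 e at the transition state of the endo meta path beside C9 with a charge of -0.02 e at the transition state of the endo ortho path.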